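`C/[CH:2]=[CH:5]/[CH-:3][N+:8]#[C:9]c1cc(F)cc(F)c1>>C[C@H:2]1[CH:5]=[CH:3][N:8]=[C:9]1c1cc(F)cc(F)c1`

`C/[CH:2]=[CH:5]/[CH-:3][N+:8]#[C:9]c1ccc([N+](=O)[O-])cc1>>C[C@@H:2]1[CH:5]=[CH:3][N:8]=[C:9]1c1ccc([N+](=O)[O-])cc1`

As drawn, from left to right, either reaction is a 1,5-electrocyclisation of a C-vinyl nitrile ylide.

One change separates the two structures: the aryl group on C9. The 3,5-difluorophenyl member has a phenyl ring with a fluorine atom at each meta position; the 4-nitrophenyl member has a phenyl ring with a nitro group para to C9. Apart from that and the products' drawn configuration at C2, which is arbitrary as each reaction gives both enantiomers, the two drawings are identical, and both members make and change the same bonds.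

Reading along the reactant chain: a methyl group on C2, a double bond C5-C2, a single bond C3-C5, then C3 with a formal negative charge, bonded to N8 with a formal positive charge, and N8 triply bonded to C9. It's an open chain with the methyl group at one end and the aryl group at the other.

Now the ring closure. C9-C2 forms, joining C2 to C9, and no bond breaks. Then C5-C2 drops to a single bond and C3-C5 rises to a double bond. N8 and C9 are triply bonded in the reactant and doubly bonded in the product. The formal charges on C3 and N8 are gone in the product.

Where the change sits: the aryl group is attached directly to C9, an atom that gains a bond. The fluorine atoms and the nitro group are further off, on that aryl ring.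

Each product is a five-membered ring with one nitrogen atom. The ring runs C2, C5, C3, N8, C9, with the methyl group on C2 and the aryl group on C9.

The barriers are given in electronic energy, all of them at B3LYP-D3(BJ)/def2-SVP; gaps of 1.0 kcal/mol or less are left uncalled; the two barriers have the same kind of zero: the reactant at its lowest located minimum; one set of geometries, from the gas phase, serves both media.

The barriers in the gas phase are 12.0 kcal/mol for the 3,5-difluorophenyl member and 12.5 kcal/mol for the 4-nitrophenyl member; the gap, 0.5 kcal/mol, is too close to call.

The 3,5-difluorophenyl member comes to a barrier of 11.8 kcal/mol in a conductor-like polarizable continuum model of acetonitrile, the 4-nitrophenyl member to one of 12.9 kcal/mol; the 3,5-difluorophenyl member's is the lower by 1.1 kcal/mol.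

The 3,5-difluorophenyl member's barrier moves by -0.2 kcal/mol from the gas phase to the conductor-like model of acetonitrile, the 4-nitrophenyl member's by +0.4 kcal/mol; the gap between the two, counted as the 4-nitrophenyl member's barrier less the 3,5-difluorophenyl member's, changes from +0.5 kcal/mol to +1.1 kcal/mol, by 0.6 kcal/mol.

Taking the counted pairs of the class together, 121 pairs of 108 reactions, a single barrier moves by a median of 0.3 kcal/mol, the gap of a pair by a median of 0.3 kcal/mol, signs left aside; eight of ten gaps stay within 0.6 kcal/mol; the order that is called in the gas phase, in 58 pairs, stands in the conductor-like model of acetonitrile in 49, is turned round in none and is too close to call in 9; this pair is among those counted.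

With a further pair of the class in view, the gap in the gas phase carries over to the conductor-like model of acetonitrile as it is, within 0.6 kcal/mol in eight cases of ten; a single barrier moves no further here than a gap: 0.3 kcal/mol in the median against 0.3 kcal/mol; none of these numbers says how accurate the continuum model is.

Here the gap moves by 0.6 kcal/mol, which is within the allowance of 0.6 kcal/mol; and an order that cannot be called in the gas phase is called in the conductor-like model of acetonitrile: the lower barrier is the 3,5-difluorophenyl member's.

How often such an estimate holds was counted on some computed cases of the class; for further cases it may hold less often.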